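The question is how high the barrier is for `c1c2c(C)nc(N)nc2c(cc1-[c:9]1cnc(C)[c:4](NS(=O)(c2ccc(cc2F)F)=O)[cH:8]1)OC1CCOCC1.[CH3:7]>>c12c(nc(N)nc2C)c(cc(c1)[C:9]1=CN=C(C)[C:4](NS(c2c(F)cc(F)cc2)(=O)=O)[C@H:8]1[CH3:7])OC1CCOCC1`, and how long C8-C7 is at its transition state.

The forecaster pictured C8 changing from a flat ring carbon to a tetrahedral one, with the unpaired electron spreading over C9, C4 and the ring nitrogen. The change drawn is an addition of a small carbon radical to a ring carbon of a six-membered aromatic ring. In the reactant C8 bears one hydrogen and lies between C9 and C4; C9 carries the fused ring system and C4 the sulfonamide nitrogen. In the product C8 bears the new methyl group, and C8-C7 is the one bond drawn as new.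

The forecaster argued that the electron-poor pyridine ring should suit the slightly nucleophilic methyl radical. The fused aryl group on C9 should delocalise the developing radical, and the sulfonamide nitrogen lone pair on C4 should stabilise the radical centre beside it. Both effects should lower the barrier somewhat, but only part of them should be felt at an early transition state. The forecaster expected a small penalty from the two substituted neighbours of C8, since the methyl should approach from above the ring plane. It also expected a weak long-range attraction between the radical and the large substrate to offset the energy slightly. The forecaster concluded that the barrier should lie slightly below that of benzene. It reasoned that the step should be exothermic, so the transition state should be early, with the forming bond long.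

Now the calculation. Barriers count from the separated molecules, in gas-phase electronic energy. The neural network potential OrbMol v2 provided the energies and coordinates.

Addition of the methyl radical at C8 faces a barrier that comes to 5.5 kcal/mol. The blind forecast of 7.0 kcal/mol for the barrier proved 1.5 kcal/mol too high. This step carries a reaction energy that comes to -18.8 kcal/mol between the separate, relaxed molecules of both sides. The path began from a single initial conformer.

Now the geometry. The ring bonds around C8 show C8-C4 measuring 1.38 Å at the path's start and C9-C8 at 1.39 Å at the path's start. Those ring bonds then show C8-C4 at 1.41 Å at the transition state and C9-C8 at 1.42 Å at the saddle. Next come C8-C4 at 1.49 Å in the path's last minimum and C9-C8 at 1.50 Å at the product end, beside C8-C7 measuring 1.55 Å at the path's end. The forming bond itself shows C8-C7 measuring 2.18 Å at the saddle. The guess of 2.30 Å for C8-C7 came out 0.12 Å too long. The potential was fitted to ωB97M-V with def2-TZVPD. A shift fitted to DFT on like steps raised the energy of the separated reactants by four tenths of a kcal/mol.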